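A: `Nc1c(O)c[cH:1][nH:6]1` and `C[N:11](C[C:9](N)=[O:5])[C:8]#N`: the first reaction and the second reaction start from these.
B: Name the groups on the ring that holds C1 and N6.
A: It is a pyrrole, a ring of five atoms. N6 is the ring nitrogen and bears a hydrogen of its own. C1 is its neighbour in the ring and bears H1. The carbon on the other side of N6 bears an amino group, and the carbon beyond it bears a hydroxyl group. The remaining ring carbon, between the hydroxyl-bearing carbon and C1, bears a hydrogen.
B: Now the chain around N11.
A: N11 is a tertiary nitrogen with three partners: a methyl group, the cyano carbon C8 and a methylene group. With C8 on N11, the molecule is a cyanamide. The methylene group leads to C9, the carbon of a primary amide, which is double-bonded to O5 and bears an amino group. This starting molecule is an open chain.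
B: Show where H1 ends.
A: The whole change is `Nc1c(O)c[cH:1][nH:6]1>>NC1=C(O)C=[C-:1][NH2+:6]1`. C1-H1 breaks and N6-H1 forms. H1 leaves the ring carbon and lands on the nitrogen bonded to it. In the product N6 holds two hydrogens and a formal positive charge, while C1 holds no hydrogen and a formal negative charge. The amino group, the hydroxyl group and the ring of five atoms are still there at the end. At the saddle point the reacting atoms C1, N6 and H1 form a ring of three.
B: Follow C8 and its cyano group in the other molecule.
A: The second reaction is `C[N:11](C[C:9](N)=[O:5])[C:8]#N>>C[N:11]1C[C@@:9]1(N)[O:5][C:8]#N`. N11-C8 breaks and C8-O5 forms: the cyano group passes from nitrogen to oxygen. N11-C9 forms, and C9-O5 drops to a single bond. The product holds a ring of three atoms, an aziridine, made of the nitrogen, the methylene carbon and the former amide carbon. C9 now has four single bonds, to N11, to the methylene carbon, to the amino group and to O5, and it is drawn as a stereocentre. O5 and C8 make up a cyanate group. The amide carbonyl and the cyanamide link are gone. At the saddle point the reacting atoms N11, C9, O5 and C8 form a ring of four.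
B: Set the two side by side, starting from the amino groups.
A: Each molecule bears one amino group, and neither amino group takes part. The product of the pyrrole bears formal charges; that of the cyanamide bears none. The pyrrole starts with a ring and keeps it; the cyanamide starts open and closes a ring. The pyrrole has one bond that forms and one that breaks; the cyanamide has two that form and one that breaks. In the pyrrole the migrating atom goes to the directly bonded neighbour. In the cyanamide the cyano group goes to an oxygen that stands three bonds from the nitrogen it leaves. Read off the drawings, in the first reaction a hydrogen is among the atoms whose bonds form or break, in the second reaction none is; both start from one molecule and end as one.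
B: Fix the reference point for the hydrogen shift and for the shift of the cyano group.
A: Each barrier is counted from the minimum at the reactant end of the path; all stand at ωB97M-V/def2-TZVP on geometries from B3LYP-D3(BJ)/def2-SVP in the gas phase. Zero-point and thermal terms come from a frequency calculation at B3LYP-D3(BJ)/def2-SVP, at 298.15 K. From electronic energy to free energy, the first reaction's barrier in kcal/mol reads 84.7 (electronic energy), 81.4 (zero-point energy added), 81.2 (enthalpy), 81.5 (free energy, harmonic, 1 atm), 81.5 (free energy, low modes after Grimme, 1 M). From electronic energy to free energy, the second reaction's barrier in kcal/mol reads 81.2 (electronic energy), 79.7 (zero-point energy added), 79.0 (enthalpy), 81.2 (free energy, harmonic, 1 atm), 80.6 (free energy, low modes after Grimme, 1 M).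
B: The pyrrole ring enters alone, and the cyanamide likewise.
A: From 1 atm to 1 M neither free-energy barrier moves: in each reaction one species becomes one saddle point. Apart from the standard state, the last step moves the first reaction's barrier by 0.0 and the second's by -0.6 kcal/mol: the low modes' treatment after Grimme.
B: Put the shift of the hydrogen beside the shift of the cyano group.
A: With the hydrogen shift set beside the cyano shift, the first reaction's barrier is the higher by 3.5 kcal/mol in electronic energy; in free energy (low modes after Grimme, 1 M) no more than 1.0 kcal/mol lies between the two.
B: H1 is the atom to watch next.
A: For the pyrrole and the cyanamide in turn, zero-point energy shifts the first reaction's barrier by -3.3 and the second reaction's by -1.5 kcal/mol; 1.8 kcal/mol lies between the two steps, and the lower one is the first reaction's.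
B: Count the bonds to hydrogen, the one on the hydroxyl group included.
A: The pyrrole as drawn has six bonds to hydrogen: two in the amino group, one in the hydroxyl group, one on the ring nitrogen and two on ring carbons. The cyanamide has seven: three in the methyl group, two in the methylene group and two in the amino group. Counted in the calculation, above 2,500 cm-1 the first reaction has six modes in the reactant and five at the saddle point, the second seven and seven; in both the first count equals the number of bonds to hydrogen atoms.
B: C1-H1 is the bond that breaks.
A: Split into two shares, of the two zero-point steps the modes above 2,500 cm-1 give -4.9 in the first reaction and +0.2 kcal/mol in the second, 5.1 kcal/mol apart, the lower in the first reaction; all other modes together give +1.6 in the first and -1.7 kcal/mol in the second. Seen against other pairs, the zero-point step is the lower where a hydrogen is among the atoms whose bonds form or break, as in 79 of 100 pairs of this kind. In the first reaction the bond to hydrogen that is being broken has lost its stiff stretch at the saddle point: that motion has become the way over the barrier; half a quantum of a stretch near 3,000 cm-1, some 4 kcal/mol, is no longer there to be paid.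
B: Place the shift from C1 to N6 among its kin.
A: Among hydrogen shifts, -3.3 kcal/mol is the first reaction's zero-point step; the 624 reactions from one molecule, where a hydrogen goes from carbon to nitrogen, have a median of -3.9, with the first tenth at -4.9 and the last at -3.1 kcal/mol: it lies between the two tenths.
B: Do the same for the ring of four through N11, C9, O5 and C8.
A: For the cyano shift, -1.5 kcal/mol is the second reaction's zero-point step; the 2,894 reactions from one molecule with no hydrogen among the atoms whose bonds form or break, whose changing bonds close a ring of four, have a median of -1.9, with the first tenth at -3.3 and the last at -0.8 kcal/mol: it lies between the two tenths.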